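`O=[C:2]1[CH2:6]/[C:4](=C/Cc2ccccc2)[O:1]1`

A carbonyl group on C2 and an exocyclic carbon-carbon double bond on C4 mark the four-membered ring of the reactant in `O=[C:2]1[CH2:6]/[C:4](=C/Cc2ccccc2)[O:1]1>>O=[C:2]=[O:1].C(Cc1ccccc1)=[C:4]=[CH2:6]`. As drawn, from left to right, this step is a loss of carbon dioxide from a 4-alkylidene beta-lactone to an allene. The ring of `O=[C:2]1[CH2:6]/[C:4](=C/Cc2ccccc2)[O:1]1` runs from O1 through C2 and C6 to C4 and back to O1. C2 is the carbonyl carbon: it bears the exocyclic oxygen and is bonded to the ring oxygen O1 and to the methylene carbon C6. C6 carries two hydrogens and links C2 to C4. C4 is bonded to O1, to C6 and to the exocyclic alkene carbon, which carries one hydrogen and a benzyl group. Two ring bonds break, C6-C2 and O1-C4, and these two share no atom. C6-C4 rises to a double bond, and C2-O1 rises to a double bond. The products are `O=[C:2]=[O:1]`, where C2 now bears two doubly bonded oxygens, and the allene `[CH2:6]=[C:4]=CCc1ccccc1`, where C4 is the central carbon, doubly bonded to the methylene end C6 and to the carbon with the benzyl group. Barriers from the reactant at its lowest located minimum, in electronic energy, in the gas phase, on geometries optimised at B3LYP-D3(BJ)/def2-SVP. -0.9 kcal/mol: by so much this step's barrier moves from M06-2X/def2-TZVP, 49.6 kcal/mol, to ωB97M-V/def2-TZVP, 48.7 kcal/mol. Over 60 steps of the class, computed alike, that change has a median of -1.1 kcal/mol; its middle eight tenths run from -1.4 kcal/mol to -0.7 kcal/mol: this step lies inside that span. For a next step of this class computed alike, add the class's median to its barrier at M06-2X/def2-TZVP and allow 0.4 kcal/mol either way for the barrier at ωB97M-V/def2-TZVP: eight of ten or more of the counted steps lay inside. This step itself: 49.6 kcal/mol at M06-2X/def2-TZVP against 48.7 kcal/mol at ωB97M-V/def2-TZVP, 0.9 kcal/mol apart; with the median added 48.5 kcal/mol, 0.2 kcal/mol apart: within the allowance. This step belongs to the 60 steps counted.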